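For the step `C[SiH2:4][CH2:9][C@H:1](CC#N)[F:2]>>C[SiH2:4][F:2].N#CC[CH:1]=[CH2:9]`, how high is the barrier, how long are the changing bonds at the transition state, and what does that transition state look like?

The forecaster could see the structures, the bonds that change, the level, the medium and the question; it could see no number of the calculation. The step drawn here, read from left to right, is a four-centre beta-elimination of a 2-substituted ethylsilane. In `C[SiH2:4][CH2:9][C@H:1](CC#N)[F:2]`, C9 links Si4 to C1. Si4 also carries a methyl group, and C1 carries F2 and a side chain that ends in the cyano group. As drawn, Si4-F2 forms, Si4-C9 breaks, C1-F2 breaks, and C9-C1 rises to a double bond.

The forecaster reasoned that the strong silicon-fluorine bond should supply the driving force. It expected the awkward front-side transfer of fluorine in a cyclic arrangement to work against that gain at the barrier. The forecaster judged that the cyano group should nudge the barrier upward slightly through the carbon framework. It expected the methyl group on silicon to be a spectator. For the geometry, the forecaster expected C1-F2 to be clearly stretched from its ground-state length. It expected the forming Si4-F2 bond to be still notably longer than in the product. The forecaster reasoned that bond breaking and bond making should be roughly equally advanced. It expected the exothermicity to pull the structure toward the reactant side only slightly. The forecaster concluded that the transition state should be central.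

Now to the calculation. For the energies that come next, the level is ωB97M-V/def2-TZVP//B3LYP-D3(BJ)/def2-SVP in the gas phase, the energies are given in electronic energy with zero-point energy and a barrier is counted from the reactant at its lowest located minimum, unless something else is named. Between the two sides of the step stands a reaction energy of -16.6 kcal/mol between the separate, relaxed molecules of the two sides, in electronic energy with zero-point energy at ωB97M-V/def2-TZVP//B3LYP-D3(BJ)/def2-SVP in the gas phase. The climb from `C[SiH2]C[C@@H](F)CC#N` comes out as a barrier of 35.8 kcal/mol above the reactant at its lowest located minimum, in electronic energy with zero-point energy at ωB97M-V/def2-TZVP//B3LYP-D3(BJ)/def2-SVP in the gas phase. The blind forecast of 37.0 kcal/mol for the barrier in electronic energy with zero-point energy above the reactant at its lowest located minimum at ωB97M-V/def2-TZVP//B3LYP-D3(BJ)/def2-SVP in the gas phase turned out 1.2 kcal/mol too high, which counts as a hit. The path runs in one stage.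

The geometry comes next, bond by bond. The breaking C1-F2 bond starts from a C1-F2 distance of 1.39 Å at the reactant end of the path and reaches a C1-F2 distance of 1.81 Å at the transition state. The forecast of 1.95 Å for C1-F2 turned out 0.14 Å too long, which counts as a hit. The new bond ends at an Si4-F2 distance of 1.64 Å at the product end of the path, and the optimised transition state has an Si4-F2 distance of 1.90 Å at the transition state. The forecast of 1.92 Å for Si4-F2 turned out 0.02 Å too long, which counts as a hit. The third drawn bond, Si4-C9, goes from an Si4-C9 distance of 1.91 Å at the reactant end of the path to an Si4-C9 distance of 2.16 Å at the transition state.

How far have the bonds come? Here the bond orders are of Wiberg's kind, in the IAO basis and the charges are IAO charges, at B3LYP-D3(BJ)/def2-SVP. The saddle point carries an Si4-F2 bond order of 0.37 at the transition state, an Si4-C9 bond order of 0.50 and a C1-F2 bond order of 0.37. Between the two carbon atoms the calculation has a C9-C1 bond order of 1.34. On the silicon atom, the path starts with a charge of 0.79 e on Si4 at the reactant end of the path and then has a charge of 0.92 e on Si4 at the transition state. The fluorine atom starts with a charge of -0.33 e on F2 at the reactant end of the path and then has a charge of -0.46 e on F2 at the transition state.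

Bond by bond, Si4-F2 has covered 53% of the way to its product bond order. Likewise, Si4-C9 has covered 44% of the way to its product bond order. For the third, C1-F2 has covered 57% of the way to its product bond order. Over the whole set, the three forming and breaking bonds have made 51% of their change in bond order on average, and the structure has a synchronicity of 0.93 at the transition state. The blind forecast that the transition state would be central holds: the transition state is central.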